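A: Seeing `[CH2:6]=[CH:4][O:8][C@H:2]([CH:5]=[CH2:1])Oc1ccccc1` go to `[O:8]=[CH:4][CH2:6][CH2:1]/[CH:5]=[CH:2]/Oc1ccccc1`, the forecaster thought at once of a single cyclic shift through a ring of six reacting atoms. As drawn, C6-C1 forms and O8-C2 breaks. C2 carries the phenoxy group as well as O8.

B: What did the forecaster make of that phenoxy oxygen?

A: The forecaster reasoned that a lone pair on that oxygen would steady positive character growing on C2. It expected the breaking bond to be stretched further than the forming bond is advanced, and it expected a barrier below that of an unsubstituted system.

B: The asked arrangement is a boat. Was that counted?

A: Yes. The forecaster argued that the boat would suffer eclipsing across the ring and poorer overlap than a chair. It expected a penalty on top of the donor-assisted chair value, and that was how its barrier was guessed.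

B: And the two distances?

A: The forecaster thought the donor should lengthen the breaking distance beyond an unactivated case. The forming distance was expected to be somewhat slack in the boat.

B: Where on the path did it put the saddle point?

A: The forecaster judged that both bonds would be roughly midway, with bond orders balanced across the ring. It expected a central transition state.

B: Then to the optimised boat. Start with the bond that breaks.

A: The starting minimum has O8-C2 measuring 1.42 Å at the reactant end of the path. The saddle point shows O8-C2 measuring 2.07 Å at the transition state. On this distance, the forecast of 2.10 Å for O8-C2 was 0.03 Å too long, which counts as a hit.

B: The new carbon-carbon contact?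

A: The same structure has C6-C1 measuring 2.55 Å. The forecast of 2.30 Å for C6-C1 was 0.25 Å too short. For scale, the aldehyde ends with C6-C1 measuring 1.54 Å at the product end of the path.

B: Is it a true saddle point?

A: The frequencies include a single imaginary frequency of 295i cm-1.

B: How far has each bond come? Define your measure.

A: In what I quote next, by bond order is meant the Wiberg bond order in the IAO basis, by charge the IAO charge, at B3LYP-D3(BJ)/def2-SVP. For the breaking bond, O8-C2 stands at 68% of its change in bond order at the transition state. For the forming bond, C6-C1 stands at 23% of its change in bond order. Against the guess that both bonds would be roughly midway, the breaking bond has come further than that and the forming bond less far.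

B: And over both?

A: The calculation says that on average the two forming and breaking bonds stand at 45% of their change in bond order. As to the place of the saddle point on the path, the blind forecast that the transition state would be central holds: this is a central transition state.

B: Now the height. State the convention.

A: For the energies, what follows is enthalpy at ωB97M-V/def2-TZVP on geometries from B3LYP-D3(BJ)/def2-SVP in the gas phase wherever nothing else is named, with each barrier counted from the minimum at the reactant end of the path. The rearrangement ends with a -14.7 kcal/mol reaction energy in enthalpy between the minima at the two ends of the path at ωB97M-V/def2-TZVP//B3LYP-D3(BJ)/def2-SVP in the gas phase.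

B: And the climb through the boat?

A: The computed path has a barrier in enthalpy above the minimum at the reactant end of the path at ωB97M-V/def2-TZVP//B3LYP-D3(BJ)/def2-SVP in the gas phase that comes to 32.2 kcal/mol. Concerning that height, the blind forecast of 28.0 kcal/mol for the barrier in enthalpy above the minimum at the reactant end of the path at ωB97M-V/def2-TZVP//B3LYP-D3(BJ)/def2-SVP in the gas phase was 4.2 kcal/mol too low.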